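`CC(=O)c1ccc([Se@@:5](=[O:4])[C@@H:7](C)[CH3:9])cc1`

At the reactant end of the path no bond has started to change. The molecule has one selenium atom, Se5, and three groups are bound to it. O4 stands on Se5 by a bond drawn double. A benzene ring stands on Se5 as well, and this ring carries an acetyl group at the position para to Se5. The third group is an isopropyl group, bound through C7, the carbon that carries two methyl groups; one of these methyl carbons is C9, and H9 is one of the hydrogens on C9.

The step as drawn is `CC(=O)c1ccc([Se@@:5](=[O:4])[C@@H:7](C)[CH3:9])cc1>>CC(=O)c1ccc([Se:5][OH:4])cc1.C[CH:7]=[CH2:9]`. As drawn, from left to right, this step is a selenoxide syn elimination.

Reading across the arrow, H9 moves from C9 to O4 and C7 parts from Se5. H9-C9 and C7-Se5 break, and H9-O4 forms. C9-C7 rises to a double bond, O4-Se5 drops to a single bond, and the three carbons of the isopropyl group leave as a separate molecule. On the right of the drawing, Se5 keeps the ring and O4, and O4 carries the former H9. Three things are open: the height of the barrier, the place of the transition state, and the order of the bond changes.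

Two conventions apply from here on. The level is B3LYP-D3(BJ)/def2-SVP in the gas phase and the energies are given in electronic energy, unless something else is named; a barrier is counted from the minimum at the reactant end of the path. Bond orders are Wiberg bond orders in the IAO basis.

Take H9 with its two neighbours C9 and O4, and take C7-Se5 alongside them. 23% into the stretch of the path in which the bonds change, the electronic energy at B3LYP-D3(BJ)/def2-SVP in the gas phase stands at 8.9 kcal/mol above the minimum at the reactant end of the path; H9-O4 is 1.85 Å long (bond order 0.09), H9-C9 is 1.12 Å long (0.86), C7-Se5 is 2.31 Å long (0.67).

The path has a single stage. Where does the transition state lie? The transition state lies at 56% of the stretch of the path in which the bonds change.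

How far have the bond changes come there? Judged by how far the bond changes have come at the transition state, 47% on average (under 40% early, over 60% late), the transition state is central; the per cent of the stretch says where it lies on the way, which is another measure.

How high does the energy stand at the transition state? The calculation finds a 17.1 kcal/mol barrier in electronic energy above the minimum at the reactant end of the path at B3LYP-D3(BJ)/def2-SVP in the gas phase. Beside it stands a 25.5 kcal/mol barrier in electronic energy above the minimum at the reactant end of the path at ωB97M-V/def2-TZVP//B3LYP-D3(BJ)/def2-SVP in the gas phase.

Do H9-C9 and H9-O4 change together or one after the other? Along the path H9-C9 and H9-O4 change together. H9-C9 reaches half of its change at 57% of the stretch of the path in which the bonds change, and H9-O4 reaches half of its change at 58% of that stretch. At the transition state, H9-C9 and H9-O4 are about equally far along.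

And where does C7-Se5 stand on the same scale? C7-Se5 reaches half of its change at 55% of the stretch of the path in which the bonds change.

Beyond the transition state, look once more at H9 and at C7-Se5. 97% into the stretch of the path in which the bonds change, the electronic energy at B3LYP-D3(BJ)/def2-SVP in the gas phase stands at 1.1 kcal/mol above the minimum at the reactant end of the path; H9-O4 is 0.99 Å long (bond order 0.78), H9-C9 is 1.89 Å long (0.08), C7-Se5 is 2.84 Å long (0.08). The point at 97% of that stretch is not the path's end: its energy stands 6.3 kcal/mol above the minimum at the product end of the path. The step has a reaction energy in electronic energy between the minima at the two ends of the path at B3LYP-D3(BJ)/def2-SVP in the gas phase that comes to -5.2 kcal/mol.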